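How high is the barrier to turning one end of the urea in this compound? Let us begin with the drawing: `C=CC(=O)Nc1cc(Nc2ncc(Cl)c(-c3cnn4ccccc34)n2)c(OC)cc1N1CC[N:6]([C:4](=[O:3])[N:7]2[CH2:1]CNC[CH2:5]2)[CH2:2]C1`. The origin of structures and energies is a neural network potential named OrbMol v2.

At one end of the molecule a benzene ring carries an acrylamide, a methoxy group and a piperazine ring. Through an amine bridge, the same benzene ring holds a chloropyrimidine, which bears a fused pyrazole and pyridine system. The part of interest lies at the far side of that piperazine. Its outer nitrogen, N6, is bonded to the carbonyl carbon C4, which also holds O3 and N7. N7 sits in another piperazine ring, whose opposite nitrogen bears a hydrogen. What happens here is a rotation around the bond from carbon to nitrogen in a urea. The bond in question is C4-N7, with O3 and N6 as its neighbours on the carbon side and the ring carbons C5 and C1 on the nitrogen side.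

The drawing leaves several things open. Which ring carbon on N7 faces O3 at each end of the motion? Do the two ends differ in the urea itself? Through what angles does the ring swing? Does N7 keep its shape, and do the bonds at C4 stay as they were? And what does the whole turn cost?

Take the ring carbons first. At the start C5 stands on the side of O3, and at the end C1 does. The drawing makes C5 and C1 equivalent: the two ends differ only in how the rest is folded. At the transition state the dihedral angle O3-C4-N7-C5 comes to 64°; it is about 5° at the start and about 130° at the end. The torsion angle O3-C4-N7-C1 is about -135° at the start, -63° at the saddle point and about -10° at the end. At the transition state both groups on N7 lean toward O3, one on each face of the carbonyl plane.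

Now the bonds at C4. C4-N7 is 1.39 Å at the start, 1.43 Å at the saddle point and 1.39 Å at the end. C4-O3 is 1.22 Å at all three points. At the transition state C4-N6 comes to 1.35 Å; it is 1.38 Å at the start and 1.38 Å at the end.

Then the two nitrogens. The total of the bond angles around N7 goes from 348° at the start to about 335° at the transition state and to 348° at the end. The tilt about N6-C4, counted from flat, goes from about 5° at the start to about 0° at the saddle point and to about 10° at the end. OrbMol v2 stands in for ωB97M-V/def2-TZVPD.

Now the energies. Gas-phase electronic energy is meant, measured from the starting minimum. The path crosses a saddle point 8.0 kcal/mol above the start. The path began from one initial conformer. The end lies 2.5 kcal/mol above the start. That leaves 5.5 kcal/mol for the reverse step. Only one of the two paths over the top was computed.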